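`C[C:6](=[S:1])[O:8][c:7]1cccc(-c2cc(F)cc(F)c2)c1`

A: C6 carries a methyl group and is double-bonded to S1. Its third neighbour is O8. O8 is bonded in turn to C7, a carbon of a benzene ring, and that ring bears a second benzene ring, with two fluorines on it, meta to C7.

B: What does the step do to that arrangement?

A: It runs `C[C:6](=[S:1])[O:8][c:7]1cccc(-c2cc(F)cc(F)c2)c1>>C[C:6]([S:1][c:7]1cccc(-c2cc(F)cc(F)c2)c1)=[O:8]`. On the left C7 is bonded to O8, and on the right to S1. The step drawn here, read from left to right, is a 1,3 shift of an aryl group from oxygen to sulfur in O-aryl thiono compounds.

B: Which bonds does that touch?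

A: C7-S1 forms and C7-O8 breaks. O8-C6 rises to a double bond, and C6-S1 drops to a single bond. The methyl group stays on C6, and both rings stay whole.

B: Where do the structures come from?

A: The saddle point and the minima on both sides were optimised at B3LYP-D3(BJ)/def2-SVP in the gas phase. Every other level here is a single point on those geometries.

B: That leaves three questions. How far does the barrier differ from the geometry's own level to each other level? How high is it at each of them? What does the reaction energy come to?

A: Unless something else is named, barriers are counted from the reactant at its lowest located minimum and given in electronic energy, in the gas phase, at B3LYP-D3(BJ)/def2-SVP.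

B: Begin with the differences. What about B3LYP-D3(BJ)/6-31G(d)?

A: From B3LYP-D3(BJ)/def2-SVP to B3LYP-D3(BJ)/6-31G(d)//B3LYP-D3(BJ)/def2-SVP the barrier, counted from the reactant at its lowest located minimum, moves by 0.7 kcal/mol: the two values count as about the same; both barriers are in electronic energy in the gas phase.

B: And B3LYP-D3(BJ)/def2-TZVP?

A: From B3LYP-D3(BJ)/def2-SVP to B3LYP-D3(BJ)/def2-TZVP//B3LYP-D3(BJ)/def2-SVP the barrier, counted from the reactant at its lowest located minimum, falls by 2.3 kcal/mol; both barriers are in electronic energy in the gas phase.

B: Then M06-2X/6-311+G(d,p)?

A: From B3LYP-D3(BJ)/def2-SVP to M06-2X/6-311+G(d,p)//B3LYP-D3(BJ)/def2-SVP the barrier, counted from the reactant at its lowest located minimum, rises by 3.8 kcal/mol; both barriers are in electronic energy in the gas phase.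

B: And PBE0-D3(BJ)/def2-SVP?

A: From B3LYP-D3(BJ)/def2-SVP to PBE0-D3(BJ)/def2-SVP//B3LYP-D3(BJ)/def2-SVP the barrier, counted from the reactant at its lowest located minimum, moves by 0.9 kcal/mol: the two values count as about the same; both barriers are in electronic energy in the gas phase.

B: Now the barriers themselves, in that order.

A: On the geometries optimised at B3LYP-D3(BJ)/def2-SVP, the saddle point's and those of the minima on both sides, the barrier in electronic energy above the reactant at its lowest located minimum in the gas phase comes to 41.8 kcal/mol at B3LYP-D3(BJ)/def2-SVP, 41.1 kcal/mol at B3LYP-D3(BJ)/6-31G(d), 39.5 kcal/mol at B3LYP-D3(BJ)/def2-TZVP, 45.6 kcal/mol at M06-2X/6-311+G(d,p) and 42.7 kcal/mol at PBE0-D3(BJ)/def2-SVP.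

B: What does the reaction energy come to, with S1 on C7 and O8 now the carbonyl oxygen?

A: The calculation has a -11.3 kcal/mol reaction energy in electronic energy between the reactant and the product, each at its lowest located minimum at B3LYP-D3(BJ)/def2-SVP in the gas phase.

B: And with the two other basis sets?

A: One entry is a -10.8 kcal/mol reaction energy in electronic energy between the reactant and the product, each at its lowest located minimum at B3LYP-D3(BJ)/6-31G(d)//B3LYP-D3(BJ)/def2-SVP in the gas phase. The other is a -13.7 kcal/mol reaction energy in electronic energy between the reactant and the product, each at its lowest located minimum at B3LYP-D3(BJ)/def2-TZVP//B3LYP-D3(BJ)/def2-SVP in the gas phase.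

B: The remaining two levels?

A: Next comes a -11.3 kcal/mol reaction energy in electronic energy between the reactant and the product, each at its lowest located minimum at M06-2X/6-311+G(d,p)//B3LYP-D3(BJ)/def2-SVP in the gas phase. The list closes with a -11.4 kcal/mol reaction energy in electronic energy between the reactant and the product, each at its lowest located minimum at PBE0-D3(BJ)/def2-SVP//B3LYP-D3(BJ)/def2-SVP in the gas phase.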